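Both reactions start from the same four-membered ring: one nitrogen and three carbons, a double bond between the nitrogen and one ring carbon, and a methyl group on the ring carbon across from that double bond. The methoxy member runs `CO[C@:7]1(C)[CH2:3][CH:2]=[N:1]1>>CO/[C:7](C)=[N:1]/[CH:2]=[CH2:3]`, and the acetoxy member runs `CC(=O)O[C@:7]1(C)[CH2:3][CH:2]=[N:1]1>>CC(=O)O/[C:7](C)=[N:1]/[CH:2]=[CH2:3]`.

Push the arrows on either drawing and the same changes appear. C3-C7 breaks and the ring opens. In the same step, C2-N1 drops to a single bond, C3-C2 rises to a double bond and N1-C7 rises to a double bond.

The one thing changed is the group on C7. An oxygen sits there in both members, carrying a methyl group in one and an acetyl group in the other. That puts the change right on a reacting atom: C7 loses its bond to C3 and picks up a double bond to N1.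

For a chemist choosing between these two groups, the questions are plain. What does the swap do to the barrier? Does C3-C7 stretch to the same length in both saddle points? Where on the path does each saddle point sit? Where does each step end?

Start with the energies: here the level is ωB97M-V/def2-TZVP//B3LYP-D3(BJ)/def2-SVP in the gas phase, energies are told in electronic energy and a barrier is measured from the reactant at its lowest located minimum, save where something else is named. For the barrier, from the acetoxy member to the methoxy member the barrier in electronic energy above the reactant at its lowest located minimum at ωB97M-V/def2-TZVP//B3LYP-D3(BJ)/def2-SVP in the gas phase goes down by 7.3 kcal/mol, from 33.3 kcal/mol to 26.0 kcal/mol.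

Now the two transition states. The bond to look at is C3-C7, the one that breaks, attached to the carbon that carries the group. In the optimised structures, C3-C7 at the transition state of the acetoxy member, 2.13 Å, is longer than that bond at the transition state of the methoxy member, 2.09 Å.

Next comes the progress along the path. For the bonds, by bond order is meant the Wiberg bond order in the IAO basis, at B3LYP-D3(BJ)/def2-SVP. At the saddle points, the transition state is central in both members.

Then the end of the step. The methoxy member opens to `[CH2:3]=[CH:2]/[N:1]=[C:7](\C)OC`, and the acetoxy member opens to `[CH2:3]=[CH:2]/[N:1]=[C:7](\C)OC(C)=O`. Each chain keeps its methyl group and its oxygen group on C7, with C3 and C2 now forming a vinyl end on N1. Setting the two products against their rings, the reaction energy in electronic energy between the reactant and the product, each at its lowest located minimum at ωB97M-V/def2-TZVP//B3LYP-D3(BJ)/def2-SVP in the gas phase for the methoxy member, -15.5 kcal/mol, is lower than that for the acetoxy member, -4.7 kcal/mol.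

One last reading of the barriers comes from the method used for the geometries: the barrier in electronic energy above the reactant at its lowest located minimum at B3LYP-D3(BJ)/def2-SVP in the gas phase for the methoxy member, 22.5 kcal/mol, is lower than that for the acetoxy member, 28.8 kcal/mol.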